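`C1CC1[C:9]([CH:1]=[C:8]=[O:7])=[O:4].[CH2:6]=[O:3]>>C1CC1[C:9]1=[CH:1][C:8](=[O:7])[O:3][CH2:6][O:4]1`

`C1CC1[C:9]([CH:1]=[C:8]=[O:7])=[O:4].C[CH:6]=[O:3]>>C[C@H:6]1[O:4][C:9](C2CC2)=[CH:1][C:8](=[O:7])[O:3]1`

The two reactions shown share their class: either one, taken from left to right as drawn, is a [4+2] cycloaddition of an alpha-oxoketene with a carbonyl compound to a 1,3-dioxin-4-one.

One group separates the two reactions: the hydrogen on C6 in the hydrogen member is a methyl group in the methyl member. On the left-hand side of both stands the same alpha-oxoketene, in which C9 bears a cyclopropyl group, carries O4 as a ketone oxygen, and is joined through C1 to the ketene carbon C8 with its oxygen O7. Beside it stands the carbonyl compound, with C6 double-bonded to O3: C6 bears two hydrogens in the hydrogen member, and one hydrogen and one methyl group in the methyl member. The right-hand side of each reaction is one molecule with a six-membered ring that holds two oxygen atoms. Its ring atoms run C9, C1, C8, O3, C6, O4. Two bonds form, O4-C6 and C8-O3, and they close the ring. O4-C9, C6-O3 and C1-C8 each drop to a single bond, and C9-C1 rises to a double bond. The changed group stands directly on C6, an atom whose bonds change: on the left-hand side this is the carbonyl carbon, and on the right-hand side the ring carbon between O3 and O4.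

At neither level is a structure relaxed again: reactants and products stand as optimised at B3LYP-D3(BJ)/def2-SVP; a difference of 1.0 kcal/mol or less is too close to call; above that, the lower reaction energy is the more negative or less positive one; only the level changes; the reaction energies stay electronic and in the gas phase; a reaction energy is, for both members, the difference between the separate, relaxed molecules of the two sides, left-hand side subtracted from right-hand side.

The reaction energies at B3LYP/def2-SVP are -31.6 kcal/mol (the hydrogen member) and -28.4 kcal/mol (the methyl member); the hydrogen member's reaction energy is the lower of the two, by 3.2 kcal/mol.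

The hydrogen member's reaction energy at B3LYP-D3(BJ)/def2-SVP amounts to -35.6 kcal/mol, the methyl member's to -33.4 kcal/mol; the two differ by 2.2 kcal/mol, with the hydrogen member the lower.

On paper, the methyl member's reaction forwards and the hydrogen member's backwards add up to an exchange, whose energy is the methyl member's reaction energy less the hydrogen member's.

Between B3LYP/def2-SVP and B3LYP-D3(BJ)/def2-SVP the shifts in reaction energy are -4.0 kcal/mol for the hydrogen member, -5.0 kcal/mol for the methyl member; with its sign, the difference is +3.2 kcal/mol before and +2.2 kcal/mol after the change, 1.0 kcal/mol apart.

From 470 reactions of this class 828 pairs were formed and counted: a pair's difference changes by a median of 0.5 kcal/mol, against 5.6 kcal/mol for a reaction energy alone, both as sizes; in eight pairs out of ten the change is 1.1 kcal/mol or less; a lower member is named at B3LYP/def2-SVP in 572 pairs; at B3LYP-D3(BJ)/def2-SVP that member stays lower in 503, gives way in 1, and the call is too close in 68; the pairs counted for the class include this pair.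

For one more pair from the class, take the difference at B3LYP-D3(BJ)/def2-SVP to be its value at B3LYP/def2-SVP: within 1.1 kcal/mol of that value eight times out of ten; the lower member stays the lower in 503 of 572 pairs that can be ranked; a difference changes by 0.5 kcal/mol in the median, a reaction energy on its own shifts by 5.6 kcal/mol: at least twice as much; the counts compare one setting with the other and give no verdict on either level.

In this pair the difference changes by 1.0 kcal/mol, within the rule's 1.1 kcal/mol; and the hydrogen member keeps the lower reaction energy from B3LYP/def2-SVP to B3LYP-D3(BJ)/def2-SVP.

How often such an estimate holds was counted on some computed cases of the class; for further cases it may hold less often.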